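`COC[C:5]1=[C:3](C(=O)OC)[C@H:4]2CC[C@@H:2]1[C:8]2=[O:7]`

The drawing puts a methyl ester group on C3 and a methoxymethyl group on C5, and these two carbons stand right beside the reacting atoms C4 and C2: `COC[C:5]1=[C:3](C(=O)OC)[C@H:4]2CC[C@@H:2]1[C:8]2=[O:7]>>COC[C:5]1=[CH:2]CC[CH:4]=[C:3]1C(=O)OC.[C-:8]#[O+:7]`. The step drawn here, read from left to right, is a cheletropic loss of carbon monoxide from a cyclic ketone to a diene.

On the left stands one molecule, a bridged bicyclic ketone. C3 and C5 share a carbon-carbon double bond. C2 and C4 are the bridgehead carbons, each with one hydrogen and a stereo mark in the drawing, and a chain of two methylene groups links them on one side. The carbonyl carbon C8 is the one-atom bridge between them, bonded to both, with O7 double-bonded to it.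

On the right stand two molecules: a six-membered carbon ring with two double bonds, which is the diene, and carbon monoxide.

C4-C8 breaks and C2-C8 breaks in the same step, and C8 and O7 make up the separate small molecule. No two atoms that stand apart on the left are bonded on the right. The new double bonds lie in the ring: C4-C3 rises to a double bond and C5-C2 rises to a double bond, while C3-C5 drops to a single bond. C8-O7 is drawn double in the ketone and triple in carbon monoxide, with a negative formal charge on C8 and a positive one on O7. In the diene, C3 and C5 are the inner carbons and hold the two groups named at the start; C2 and C4, each with one hydrogen, are the outer carbons and bear no stereo mark.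

The level is B3LYP-D3(BJ)/def2-SVP in the gas phase, for geometries and harmonic frequencies too; each reaction energy is the difference between the separate, relaxed molecules of the two sides: what the product side has, less what the reactant side has; the class is one in which one molecule becomes two. This step's reaction energy is 13.3 kcal/mol in electronic energy and 9.7 kcal/mol with zero-point energy: a correction of -3.6 kcal/mol. The correction is a change in zero-point energy, the energy that every vibration keeps even at absolute zero: two molecules made from one have fewer vibrations together than the one had. Whatever the class, over 8,144 computed steps in which one molecule becomes two, the largest with 24 non-hydrogen atoms, the corrections have their median at -3.8 kcal/mol; -5.0 kcal/mol to -2.4 kcal/mol holds four in five; a step of an unknown class can go by this: take 3.8 kcal/mol off its electronic reaction energy, give or take 1.4 kcal/mol. Among 454 counted steps of this class the median correction is -4.1 kcal/mol; -4.3 kcal/mol to -3.8 kcal/mol holds four in five; this step's own correction lies over that range. With the class known, take 4.1 kcal/mol off a further step's electronic reaction energy to get the one with zero-point energy, with a margin of 0.3 kcal/mol, that range's farthest reach from its median; neither margin says how accurate a reaction energy is at this level: each measures the spread of the correction. The coarser rule, worked on this step, gives 9.5 kcal/mol where the calculation has 9.7 kcal/mol: 0.2 kcal/mol apart, inside the coarser rule's margin of 1.4 kcal/mol. The class's rule yields 13.3 kcal/mol less 4.1 kcal/mol, that is 9.2 kcal/mol, and leaves 0.5 kcal/mol to the computed 9.7 kcal/mol: outside the class's margin of 0.3 kcal/mol; on this step the rule by the count of molecules is the closer of the two.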